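On seeing the two structures, the forecaster thought of a three-atom unit adding across a triple bond to close a ring. Let me put the molecules in front of you before we follow that thought: partner A is `O=[N+]([O-])c1ccc([C:9]#[N+:8][O-:4])cc1`, which bears O4, N8 and C9, and partner B is `COC(=O)[C:3]#[C:2]C(F)(F)F`, which bears C2 and C3. The whole reaction, with labels on the reacting atoms, is `O=[N+]([O-])c1ccc([C:9]#[N+:8][O-:4])cc1.COC(=O)[C:3]#[C:2]C(F)(F)F>>COC(=O)[c:3]1[o:4][n:8][c:9](-c2ccc([N+](=O)[O-])cc2)[c:2]1C(F)(F)F`. You can read the changes straight off the drawing. C9-C2 forms and O4-C3 forms, and the product is a ring of five atoms carrying the ester group on C3, the trifluoromethyl group on C2 and the nitrophenyl group on C9.

How did the reasoning go from there? The forecaster reasoned that the nitro-bearing ring would pull down the frontier orbitals of the three-atom unit. It thought that the ester group and the trifluoromethyl group would leave the alkyne poor in electrons as well. The forecaster argued that the filled orbital of the first molecule and the empty orbital of the alkyne should still be the leading pair, but it expected that pairing to be weakened. From this the forecaster concluded that the barrier would be moderate.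

What about the two new bonds? The forecaster assumed that the empty orbital of the alkyne would weigh heaviest on the carbon remote from the ester group. It expected the carbon-carbon contact to be the tighter of the two at the saddle point, and it expected the oxygen-carbon contact to be the longer one. The forecaster thought that the trifluoromethyl group next to the aryl ring would stretch the carbon-carbon distance slightly.

And the place of the saddle point? The forecaster reasoned that the ring closure should release a great deal of energy. It inferred that both new bonds would still be long there, and that the three-atom unit would be only mildly bent.

Now to the calculation, and you should begin with geometry. The reacting atoms form a ring of five atoms at the saddle point, and the optimised structure has C9-C2 at 2.22 Å at the transition state. Here the forecast of 2.22 Å for C9-C2 is exactly the calculated value and counts as a hit. What is the other distance? In the same structure you find O4-C3 at 2.28 Å. For the oxygen end, the forecast of 2.52 Å for O4-C3 is 0.24 Å longer than the calculated value. The motion along the reaction coordinate shows a single imaginary frequency of 375i cm-1.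

How much bonding is there at those distances? One convention before any such number: the bond orders are of Wiberg's kind, in the IAO basis and the charges are IAO charges, at B3LYP-D3(BJ)/def2-SVP. As for the carbon-carbon contact, C9-C2 has covered 22% of the way to its product bond order at the transition state. At the other contact, O4-C3 has covered 17% of the way to its product bond order. On average the two forming bonds stand at 19% of their change in bond order. The blind forecast that the transition state would be early holds: the saddle point is early.

That leaves the energies, and they need a convention too: the level is ωB97M-V/def2-TZVP//B3LYP-D3(BJ)/def2-SVP in the gas phase and the energies are given in electronic energy, unless something else is named; a barrier is counted from the separated molecules. What does the ring closure pay back? The computed answer is a -88.2 kcal/mol reaction energy in electronic energy between the separate, relaxed molecules of the two sides at ωB97M-V/def2-TZVP//B3LYP-D3(BJ)/def2-SVP in the gas phase. Where does the cost of the climb sit? You can split it between the partners: the 16.2 kcal/mol of electronic energy to distort partner A, the 8.0 kcal/mol of electronic energy to distort partner B and the electronic interaction energy of -18.1 kcal/mol between them add up to the barrier of 6.1 kcal/mol in electronic energy above the separated molecules at B3LYP-D3(BJ)/def2-SVP in the gas phase. How high is the climb itself? The saddle point stands at a 9.8 kcal/mol barrier in electronic energy above the separated molecules at ωB97M-V/def2-TZVP//B3LYP-D3(BJ)/def2-SVP in the gas phase. Set against that number, the blind forecast of 13.0 kcal/mol for the barrier in electronic energy above the separated molecules at ωB97M-V/def2-TZVP//B3LYP-D3(BJ)/def2-SVP in the gas phase lies 3.2 kcal/mol over the calculated value.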